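`CS[CH:7]=[C:8]=O.C1[CH:4]=[CH:6]1>>CS[C@@H:7]1[C:8](=O)[C@H:4]2C[C@@H:6]12`

`O=[C:8]=[CH:7]Cl.C1[CH:4]=[CH:6]1>>O=[C:8]1[C@@H:7](Cl)[C@@H:6]2C[C@H:4]12`

Taken from left to right as drawn, each of the two reactions is a [2+2] cycloaddition of a ketene with an alkene to a cyclobutanone.

One group separates the two structures: the methylthio member carries a methylthio group on C7 where the chloro member carries a chloro group. On the left-hand side of each reaction stand that substituted ketene, with C7 double-bonded to C8, and cyclopropene, whose ring double bond joins C4 and C6. On the right-hand side stands one molecule, a cyclobutanone with a three-membered ring fused onto it. The right-hand side has two bonds that the left-hand side lacks, C7-C6 and C8-C4, the same two in both members. C7-C8 drops to a single bond, and C4-C6 drops to a single bond. The changed group sits directly on C7 on both sides: on the left on a ketene carbon, on the right on a ring carbon bonded to C6 and C8.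

The structures of reactants and products were optimised once, at B3LYP-D3(BJ)/def2-SVP, and both levels use them; a reaction energy is, for both members, the difference between the separate, relaxed molecules of the two sides, left-hand side subtracted from right-hand side; two reaction energies within 1.0 kcal/mol of each other are too close to call; otherwise the more negative one is named as the lower; what is compared throughout is the electronic reaction energy in the gas phase. The methylthio member's reaction energy at B3LYP-D3(BJ)/def2-SVP amounts to -53.4 kcal/mol, the chloro member's to -60.0 kcal/mol: the chloro member is lower in reaction energy by 6.6 kcal/mol. At ωB97M-V/def2-TZVP, -53.6 kcal/mol is computed as the reaction energy of the methylthio member, -60.9 kcal/mol as that of the chloro member; the two differ by 7.3 kcal/mol, with the chloro member the lower. Subtracting the methylthio member's reaction energy from the chloro member's gives the energy of a formal exchange: the chloro member's reaction forwards, the methylthio member's backwards. On going from B3LYP-D3(BJ)/def2-SVP to ωB97M-V/def2-TZVP the reaction energy of the methylthio member shifts by -0.2 kcal/mol, the one of the chloro member by -0.9 kcal/mol; with its sign, the difference is -6.6 kcal/mol before and -7.3 kcal/mol after the change, 0.7 kcal/mol apart. In this class, where 40 pairs of 53 reactions are counted, by size, reaction energies shift by 0.8 kcal/mol in the median and differences change by 0.4 kcal/mol; eight in ten differences change by no more than 0.7 kcal/mol; 36 pairs can be ranked at B3LYP-D3(BJ)/def2-SVP, and at ωB97M-V/def2-TZVP the ranking is unchanged in 36, reversed in none and lost, as too close, in none; this pair was itself counted for the class. For a pair of the class that was not counted, the difference at B3LYP-D3(BJ)/def2-SVP is kept as the estimate at ωB97M-V/def2-TZVP, with 0.7 kcal/mol either way covering eight cases out of ten; the ranking is kept in 36 of 36 ranked pairs; single reaction energies are shifted at least twice as much, 0.8 kcal/mol against 0.4 kcal/mol in the median; whether either level is right in itself, these counts do not say. In this pair the difference changes by 0.7 kcal/mol, within the rule's 0.7 kcal/mol; at B3LYP-D3(BJ)/def2-SVP as at ωB97M-V/def2-TZVP, the lower reaction energy belongs to the chloro member.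

How often such an estimate holds was counted on some computed cases of the class; for further cases it may hold less often.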